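Nothing here gets taken on trust, so begin with what is drawn: `c1ccc([N+:8](=[CH2:5])[O-:6])cc1.C[C:4]([N+](=O)[O-])=[CH2:3]>>C[C@@:4]1([N+](=O)[O-])[O:6][N:8](c2ccccc2)[CH2:5][CH2:3]1`. On the left, N8 carries a phenyl ring and O6, and a double bond joins it to C5, a methylene end. O6 bears the formal negative charge and N8 the formal positive one. On the other partner, C4 carries a methyl group and a nitro group, and a double bond joins it to C3, the second methylene end.

The step drawn here, read from left to right, is a 1,3-dipolar cycloaddition of a nitrone to an alkene.

The product holds a ring of five atoms, with the phenyl ring on N8 and both the methyl and the nitro group on C4. Tracing the labels round that ring gives the demands of the drawing: C5-C3 forms, O6-C4 forms, C5-N8 drops to a single bond and C3-C4 drops to a single bond. So one methylene end meets the other, and O6 ends up on the carbon that bears the nitro group. In the calculation the reacting atoms form a ring of five atoms at the transition state, and its shape is endo, with the nitro group as the reference group.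

Before any figure is believed, its terms need stating. The setting, unless another is named: electronic energy, B3LYP-D3(BJ)/def2-SVP, the gas phase, with a barrier measured from the complex of the two partners. Likewise, bond orders are Wiberg bond orders in the IAO basis.

What separates C5 from C3, and O6 from C4, on the climb toward the barrier? 25% of the way along the stretch of the path in which the bonds change, the electronic energy at B3LYP-D3(BJ)/def2-SVP in the gas phase lies 5.8 kcal/mol above the complex of the two partners; C5-C3 measures 2.37 Å (bond order 0.20), O6-C4 measures 2.42 Å (0.11).

Do C5-C3 and O6-C4 change together, or does one bond move first? Along the path C5-C3 changes before O6-C4. Where exactly does each bond pass the midpoint of its change? C5-C3 reaches half of its change at 44% of the stretch of the path in which the bonds change, and O6-C4 reaches half of its change at 71% of that stretch.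

Where does the transition state lie? The transition state is reached at 40% of that stretch. Which of the two forming bonds has come further at that point? C5-C3 is further along than O6-C4 at the transition state. And how far have the pair come in bond order? At the transition state the two forming bonds stand, on average, at 32% of their change in bond order; under 40% counts as early and over 60% as late, so it is early; the per cent of the stretch measures something else, the place on the way.

How high does the calculation place the transition state? The calculation gives a barrier of 7.8 kcal/mol in electronic energy above the complex of the two partners at B3LYP-D3(BJ)/def2-SVP in the gas phase. Beside it stands a barrier of 12.4 kcal/mol in electronic energy above the complex of the two partners at ωB97M-V/def2-TZVP//B3LYP-D3(BJ)/def2-SVP in the gas phase.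

Now the other side of the barrier: what do C5-C3 and O6-C4 measure there? 99% of the way along the stretch of the path in which the bonds change, the electronic energy at B3LYP-D3(BJ)/def2-SVP in the gas phase lies 22.6 kcal/mol below the complex of the two partners; C5-C3 measures 1.55 Å (bond order 0.97), O6-C4 measures 1.52 Å (0.88).

From the point at 99% of that stretch the energy has 5.0 kcal/mol yet to fall to the minimum at the product end of the path. The calculation assigns the whole step a reaction energy that comes to -27.6 kcal/mol in electronic energy between the minima at the two ends of the path at B3LYP-D3(BJ)/def2-SVP in the gas phase.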